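I start with what is drawn. The reactant is `[H]/N=[C:8]1/[C:3](=C)[NH:2][NH:6][CH2:7]1`. It is a ring of five atoms: C8, C3, N2, N6 and C7. C8 carries an exocyclic imine group. C3 carries an exocyclic methylene group. N2 and N6 are neighbours, and each bears one hydrogen. C7 is a methylene unit between N6 and C8.

Now the products. One is `[NH+]#[C:8][CH2-:7]`, made of C7, C8 and the imine nitrogen. The other is `[H]/[N:6]=[NH+:2]/[C-:3]=C`, made of N6, N2, C3 and the methylene carbon. Both are drawn with a plus and a minus charge. To get there, C8-C3 breaks and C7-N6 breaks. Two bonds break. No bond forms. I commit to that picture: the ring is cut in two places.

What would one expect from the structures alone? The forecaster reasoned that two charge-separated fragments should lie high above the neutral ring, so it expected a late transition state. The forecaster judged C7-N6 to be the weaker bond. It reasoned that the lone pairs on N6 and N2 could push toward a nitrogen-nitrogen double bond while the bonding pair shifts onto C7. The forecaster thought that C8-C3 would give way only once the fragment of C7 and C8 had taken shape. It therefore expected C7-N6 to change before C8-C3, and it expected a path in two stages through one transition state. For the barrier, the forecaster argued that breaking two ring bonds and separating charge should cost much energy.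

Now I walk the path. Conventions come before anything else. For the energies: unless something else is named, an energy here is an electronic energy at B3LYP-D3(BJ)/def2-SVP in the gas phase, and a barrier is counted from the minimum at the reactant end of the path. For the bonds: the charges are IAO charges and the bond orders are of Wiberg's kind, in the IAO basis.

I stop on the way to the top and look at the two ring bonds that are to be cut. In the calculation, at 24% of the stretch of the path in which the bonds change the electronic energy at B3LYP-D3(BJ)/def2-SVP in the gas phase is 41.3 kcal/mol above the minimum at the reactant end of the path, with C8-C3 at 1.57 Å (bond order 0.94), C7-N6 at 2.11 Å (0.77).

I move on along the path and look at the same two bonds again, close to the summit. There, at 75% of that stretch the energy is 80.7 kcal/mol, with C8-C3 at 2.26 Å (bond order 0.25), C7-N6 at 2.56 Å (0.22).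

How high is the summit? The path's own level yields a barrier of 80.7 kcal/mol in electronic energy above the minimum at the reactant end of the path at B3LYP-D3(BJ)/def2-SVP in the gas phase. A single-point energy on the same geometry gives a barrier of 87.9 kcal/mol in electronic energy above the minimum at the reactant end of the path at ωB97M-V/def2-TZVP//B3LYP-D3(BJ)/def2-SVP in the gas phase.

Where on the path is the top? The computed answer is that the transition state lies at 76% of the stretch of the path in which the bonds change. At that place, C7-N6 and C8-C3 are about equally far along at the transition state.

I take the remaining questions one by one. On the height: the blind forecast of 48.0 kcal/mol for the barrier in electronic energy above the minimum at the reactant end of the path at B3LYP-D3(BJ)/def2-SVP in the gas phase came out 32.7 kcal/mol too low. The blind forecast that the transition state would be late holds: judged by how far the bond changes have come, the transition state is late. As for the sequence of the two cuts, the forecast that C7-N6 would change before C8-C3 along the path has the numbers leaning in its favour: they put C7-N6 ahead, though not by enough on every measure for a firm call. For each bond there is a midpoint to note: C7-N6 reaches half of its change at 52% of the stretch of the path in which the bonds change, and C8-C3 reaches half of its change at 59% of that stretch. That leaves the form of the path, where the blind forecast that the path would run in two stages does not hold: along the path the bonds change in one stage.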